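`[CH:1]#[N+:4][S-:2].CO[C:7]1=[CH:3]CCC1=O>>CO[C@:7]12C(=O)CC[C@H:3]1[CH:1]=[N:4][S:2]2`

`N#CC[C:1]#[N+:4][S-:2].CO[C:7]1=[CH:3]CCC1=O>>CO[C@:7]12C(=O)CC[C@H:3]1[C:1](CC#N)=[N:4][S:2]2`

The two reactions shown share their class: either one, taken from left to right as drawn, is a 1,3-dipolar cycloaddition of a nitrile sulfide to an alkene.

One thing separates the two drawings: the hydrogen member carries a hydrogen on C1, and the cyanomethyl member carries a cyanomethyl group there, a methylene joined to a cyano group. On the left-hand side of each reaction stand two separate molecules. One is the nitrile sulfide, with C1 triple-bonded to N4 and N4 bonded to S2, a plus charge drawn on N4 and a minus charge on S2. The other is a five-membered ring ketone with a methoxy group on C7 and a double bond between C3 and C7, C7 being the ring atom next to the carbonyl carbon. On the right-hand side of each stands one molecule with no drawn charges. Two bonds form: C1-C3 and S2-C7. C3-C7 drops to a single bond. C1-N4, triple on the left, is a double bond on the right. C1, N4, S2, C7 and C3 make up a new five-membered ring, fused to the ketone ring at C3-C7. The changed group sits directly on C1, an atom whose bonds change, on both sides: on the left at the carbon end of the nitrile sulfide, on the right on the ring carbon double-bonded to N4 and joined to C3.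

Neither the level nor the medium changes: each number is a reaction energy at B3LYP-D3(BJ)/def2-SVP in the gas phase; lower means further towards the negative; at 1.0 kcal/mol or less apart, two reaction energies are too close to call; for both members the reaction energy is taken between the separate, relaxed molecules of the two sides, right-hand side less left-hand side; structures are not part of the comparison: reactants and products are those of B3LYP-D3(BJ)/def2-SVP, and so are the harmonic frequencies; each free energy is that of ideal gases at 1 atm and 298.15 K; where two molecules become one, the free motion of two is traded for vibration in one, and the entropy so lost puts the reaction energy in free energy above the electronic one.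

The hydrogen member has a reaction energy of -40.6 kcal/mol in electronic energy, the cyanomethyl member one of -46.0 kcal/mol; the difference comes to 5.4 kcal/mol, and the lower value belongs to the cyanomethyl member.

In free energy, -24.3 kcal/mol is computed as the reaction energy of the hydrogen member, -28.5 kcal/mol as that of the cyanomethyl member; the two differ by 4.2 kcal/mol, with the cyanomethyl member the lower.

Run the cyanomethyl member's reaction forwards and the hydrogen member's backwards, on paper: the energy of that exchange is the cyanomethyl member's reaction energy less the hydrogen member's.

The step from electronic energy to free energy changes the reaction energy of the hydrogen member by +16.3 kcal/mol and that of the cyanomethyl member by +17.5 kcal/mol; the difference between the two changes by 1.2 kcal/mol, from -5.4 kcal/mol to -4.2 kcal/mol.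

From 621 reactions of this class 1,131 pairs were formed and counted: 0.7 kcal/mol is the median size of a difference's change, 17.4 kcal/mol that of a reaction energy's shift; in eight pairs out of ten the change is 1.4 kcal/mol or less; for the 879 pairs that can be ranked in electronic energy, the ranking in free energy is the same in 802, reversed in none and too close to call in 77; this pair is part of that count.

Given a further pair from this class, carry the difference in electronic energy over unchanged; eight times out of ten the difference in free energy lies within 1.4 kcal/mol of that; in 802 of the 879 ranked pairs the lower member stays the same; for a single reaction energy the median shift is 17.4 kcal/mol, two times the difference's 0.7 kcal/mol or more; the accuracy of the harmonic treatment is not what these counts test.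

Carried over unchanged, this pair's difference would be off by 1.2 kcal/mol, within the 1.4 kcal/mol allowed; the cyanomethyl member stays the lower member, in electronic energy and in free energy.

How often such an estimate holds was counted on some computed cases of the class; for further cases it may hold less often.

On the same geometries the more reliable ωB97M-V/def2-TZVP gives electronic reaction energies of -46.9 kcal/mol for the hydrogen member and -53.2 kcal/mol for the cyanomethyl member.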